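`C/[N+:2]([CH2-:1])=[CH:4]/[C:6](C)=O.C[Se][CH:9]=[CH2:8]>>C[Se][C@@H:9]1[C@@H:4]([C:6](C)=O)[N:2](C)[CH2:1][CH2:8]1`

`C/[N+:2]([CH2-:1])=[CH:4]/[C:6](C)=O.C[CH:9]=[CH2:8]>>C[N:2]1[CH2:1][CH2:8][C@H:9](C)[C@H:4]1[C:6](C)=O`

The two reactions shown share their class: either one, taken from left to right as drawn, is a 1,3-dipolar cycloaddition of an azomethine ylide to an alkene.

Both the methylseleno member and the methyl member start from one azomethine ylide: C1 is a methylene end with a negative formal charge, N2 carries a positive formal charge and a methyl group, and a double bond joins N2 to C4, which bears the acetyl group through C6. On the left-hand side of each reaction this ylide stands beside a separate alkene with a double bond C8-C9, C8 being a methylene end. Each right-hand side is one neutral molecule with a saturated five-membered ring of one nitrogen and four carbons. In both reactions the right-hand side has two bonds that the left-hand side lacks: C4-C9 forms and C1-C8 forms, and the ring closes through N2, C1, C8, C9 and C4. C9-C8 drops to a single bond, the double bond at N2 is a single bond on the right-hand side, and the two formal charges are gone. The one group changed sits on C9: the methylseleno group, bonded through selenium, in the methylseleno member, and the methyl group in the methyl member. On both sides that group stands directly on an atom whose bonds change; on the right-hand side C9 is a ring carbon bonded to C4 and C8.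

Reactants and products keep the structures optimised at B3LYP-D3(BJ)/def2-SVP, at whichever level their energy is computed; a difference of 1.0 kcal/mol or less is too close to call; above that, the lower reaction energy is the more negative or less positive one; a reaction energy is, for both members, the difference between the separate, relaxed molecules of the two sides, left-hand side subtracted from right-hand side; neither the kind of energy nor the medium changes: each number is an electronic reaction energy in the gas phase.

At B3LYP/def2-SVP, -40.5 kcal/mol is computed as the reaction energy of the methylseleno member, -43.3 kcal/mol as that of the methyl member, so that the methyl member lies 2.8 kcal/mol lower.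

The reaction energies at B3LYP-D3(BJ)/def2-SVP are -49.3 kcal/mol (the methylseleno member) and -51.2 kcal/mol (the methyl member); the methyl member's reaction energy is the lower of the two, by 1.9 kcal/mol.

The difference, the methyl member's reaction energy less the methylseleno member's, is what a formal exchange would cost or give: the methyl member's reaction forwards together with the methylseleno member's backwards.

The step from B3LYP/def2-SVP to B3LYP-D3(BJ)/def2-SVP changes the reaction energy of the methylseleno member by -8.8 kcal/mol and that of the methyl member by -7.9 kcal/mol; with its sign, the difference is -2.8 kcal/mol before and -1.9 kcal/mol after the change, 0.9 kcal/mol apart.

The count for this class covers 381 pairs built from 354 reactions: the median sizes are 7.8 kcal/mol for the shift of a reaction energy and 0.7 kcal/mol for the change of a difference; in eight pairs out of ten the change stays at 1.3 kcal/mol or less; a lower member is named at B3LYP/def2-SVP in 302 pairs; at B3LYP-D3(BJ)/def2-SVP that member stays lower in 269, gives way in 2, and the call is too close in 31; that count includes this pair.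

If the pair is a new one of this class, no correction is applied: the difference at B3LYP/def2-SVP is taken over at B3LYP-D3(BJ)/def2-SVP, and eight times out of ten that misses by 1.3 kcal/mol or less; in 269 of the 302 ranked pairs the lower member stays the same; single reaction energies are shifted at least twice as much, 7.8 kcal/mol against 0.7 kcal/mol in the median; the counts compare one setting with the other and give no verdict on either level.

In this pair the difference changes by 0.9 kcal/mol, within the rule's 1.3 kcal/mol; the ranking is the same both times: the methyl member lies lower at B3LYP/def2-SVP and at B3LYP-D3(BJ)/def2-SVP.

How often such an estimate holds was counted on some computed cases of the class; for further cases it may hold less often.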